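Which bonds have to be made and broken in `FC(F)(F)[C:8]#[C:7][CH2:5][O:6][S:1]Cc1ccccc1>>FC(F)(F)[C:8](=[C:7]=[CH2:5])[S@:1](Cc1ccccc1)=[O:6]`? You have to make C8-S1, and you have to break C5-O6. As drawn, from left to right, this step is a [2,3]-sigmatropic rearrangement of a propargylic sulfenate to an allenyl sulfoxide.

What are you looking at on the left? Take the reactant, `FC(F)(F)[C:8]#[C:7][CH2:5][O:6][S:1]Cc1ccccc1`, atom by atom along its chain. C5 is a methylene carbon, and it carries O6 on one side and C7 on the other. O6 is joined to S1, a sulfur with two single bonds, and the second of these goes to a benzyl group. C7 is joined to C8 by a triple bond, and C8 bears the trifluoromethyl group. You now have a chain of reacting atoms, S1, O6, C5, C7 and C8, with S1 and C8 at its two ends. Which atoms does the new bond join? It joins those two ends, and at the saddle point the reacting atoms form a ring of five atoms.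

What is new on the right, in `[CH2:5]=[C:7]=[C:8]([S@@:1](=[O:6])Cc1ccccc1)C(F)(F)F`? C8-S1 is the new bond, and O6-S1 rises to a double bond, which gives S1 its sulfoxide oxygen. C5 has lost O6 and is now a methylene end, as C7-C5 rises to a double bond. C8-C7, a triple bond on the left, is a double bond here. C7 is now the middle carbon of an allene, and C8 bears S1 beside its trifluoromethyl group.

On geometries from B3LYP-D3(BJ)/def2-SVP throughout: electronic energies in the gas phase, with barriers from the reactant at its lowest located minimum. Between M06-2X/def2-TZVP and ωB97M-V/def2-TZVP this step's barrier moves by -2.6 kcal/mol: from 16.5 kcal/mol to 13.9 kcal/mol. Over 72 steps of the class, computed alike, that change has a median of -1.8 kcal/mol; its middle eight tenths run from -2.5 kcal/mol to -1.5 kcal/mol: this step lies under the lower end of that span. What carries over to a next step computed alike is the barrier at M06-2X/def2-TZVP plus the class's median, with an allowance of 0.7 kcal/mol, as an estimate of the barrier at ωB97M-V/def2-TZVP: it held in eight of ten or more of these steps. If nothing is added, this step's barrier at M06-2X/def2-TZVP is 2.6 kcal/mol off the one at ωB97M-V/def2-TZVP; the sum with the median, 14.7 kcal/mol, is 0.8 kcal/mol off, outside the allowance. This step is one of the 72 steps counted.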